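`C=C/[CH:3]=[N+:8](\C)[CH2-:2].CC(C)[C:9]#[CH:1]>>C=C[C@H:3]1[N:8](C)[CH2:2][CH:1]=[C:9]1C(C)C`

`C=C/[CH:3]=[N+:8](\C)[CH2-:2].CO[C:9]#[CH:1]>>C=C[C@H:3]1[N:8](C)[CH2:2][CH:1]=[C:9]1OC`

The two reactions shown share their class: either one, taken from left to right as drawn, is a 1,3-dipolar cycloaddition of an azomethine ylide to an alkyne.

The isopropyl member and the methoxy member start from the same azomethine ylide: a chain of C3, N8 and C2, with a vinyl group on C3, a methyl group and a positive charge on N8, and a negative charge on C2. On the left-hand side of each reaction, this ylide stands beside a terminal alkyne, with C9 triple-bonded to C1 and a hydrogen on C1. On the right-hand side stands one molecule, with a five-membered ring of C3, N8, C2, C1 and C9. Two bonds form, C3-C9 and C2-C1, and these close the ring. No bond is lost outright. C3-N8 drops to a single bond. C9-C1, a triple bond on the left-hand side, is a double bond on the right-hand side. The charges on N8 and C2 are gone. The one changed group stands on C9: the isopropyl member has an isopropyl group there, bonded through carbon, and the methoxy member has a methoxy group, bonded through oxygen. On both sides of each reaction, that group stands directly on C9, an atom whose bonds change. On the right-hand side, C9 is the ring carbon joined to C3 by the new bond and to C1 by the double bond.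

Two reaction energies within 1.0 kcal/mol of each other are too close to call; otherwise the more negative one is named as the lower; neither the kind of energy nor the medium changes: each number is an electronic reaction energy in the gas phase; right-hand side less left-hand side, taken between the separate, relaxed molecules of the two sides: that is either member's reaction energy; reactants and products keep the structures optimised at B3LYP-D3(BJ)/def2-SVP, at whichever level their energy is computed.

The isopropyl member's reaction energy at M06-2X/def2-TZVP amounts to -76.9 kcal/mol, the methoxy member's to -86.8 kcal/mol: the methoxy member is lower in reaction energy by 9.9 kcal/mol.

For the reaction energy at ωB97M-V/def2-TZVP the calculation returns -83.5 kcal/mol for the isopropyl member and -93.7 kcal/mol for the methoxy member; the two differ by 10.2 kcal/mol, with the methoxy member the lower.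

On paper, the methoxy member's reaction forwards and the isopropyl member's backwards add up to an exchange, whose energy is the methoxy member's reaction energy less the isopropyl member's.

On going from M06-2X/def2-TZVP to ωB97M-V/def2-TZVP the reaction energy of the isopropyl member shifts by -6.6 kcal/mol, the one of the methoxy member by -6.9 kcal/mol: the difference goes from -9.9 kcal/mol to -10.2 kcal/mol, a change of 0.3 kcal/mol.

The count for this class covers 876 pairs built from 582 reactions: 0.4 kcal/mol is the median size of a difference's change, 5.6 kcal/mol that of a reaction energy's shift; in eight pairs out of ten the change is 0.9 kcal/mol or less; for the 762 pairs that can be ranked at M06-2X/def2-TZVP, the ranking at ωB97M-V/def2-TZVP is the same in 750, reversed in none and too close to call in 12; the pairs counted for the class include this pair.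

For one more pair from the class, the difference at M06-2X/def2-TZVP is kept as the estimate at ωB97M-V/def2-TZVP, with 0.9 kcal/mol either way covering eight cases out of ten; the ranking is kept in 750 of 762 ranked pairs; one reaction energy alone shifts by 5.6 kcal/mol in the median, at least double the 0.4 kcal/mol of a difference; agreement between the two settings is counted; the accuracy of either level is a separate matter.

The rule, applied to this pair, misses by 0.3 kcal/mol, within the 0.9 kcal/mol allowed; at M06-2X/def2-TZVP as at ωB97M-V/def2-TZVP, the lower reaction energy belongs to the methoxy member.

How often such an estimate holds was counted on some computed cases of the class; for further cases it may hold less often.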